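`FC(F)(F)[C:6]([CH:3]=[CH2:8])=[O:9].CCO[C:2](C)=[CH2:4]`

I start with what is drawn. C6 carries the trifluoromethyl group and a double bond to O9. C3 sits next to C6, and C8 is the methylene end of that vinyl group. In the other partner, C2 carries an ethoxy group and a methyl group, and C4 is the methylene end.

The step as drawn: `FC(F)(F)[C:6]([CH:3]=[CH2:8])=[O:9].CCO[C:2](C)=[CH2:4]>>CCO[C@:2]1(C)[O:9][C:6](C(F)(F)F)=[CH:3][CH2:8][CH2:4]1`.

The step drawn here, read from left to right, is a hetero-Diels-Alder reaction of a heterodiene with an alkene.

Now the bonds. Two bonds form: C8-C4 and O9-C2. C6-O9 drops to a single bond. C8-C3 drops to a single bond. C4-C2 drops to a single bond. C3-C6 rises to a double bond. The product ring has six atoms: O9, C2, C4, C8, C3 and C6.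

Before any number, I take up a blind forecast. The forecaster reasoned that the trifluoromethyl group would pull electron density out of the heterodiene. It reasoned that the ethoxy group would raise the filled orbital of the other partner. The forecaster judged that this pairing would make for a low barrier. The forecaster reasoned that two pi bonds would become two sigma bonds. It expected the step to run downhill. It thought the ketal in the product would add some stability.

Now I need a convention. The level is ωB97M-V/def2-TZVP//B3LYP-D3(BJ)/def2-SVP in the gas phase, the energies are given in electronic energy and a barrier is counted from the separated molecules, unless something else is named.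

I commit to the first number: the calculation finds a barrier of 10.5 kcal/mol above the separated molecules, in electronic energy at ωB97M-V/def2-TZVP//B3LYP-D3(BJ)/def2-SVP in the gas phase.

The blind forecast of 12.0 kcal/mol for the barrier in electronic energy above the separated molecules at ωB97M-V/def2-TZVP//B3LYP-D3(BJ)/def2-SVP in the gas phase was 1.5 kcal/mol too high, which counts as a hit.

I keep the same saddle point and change the kind of energy. First I write down a barrier of 12.2 kcal/mol above the separated molecules, in electronic energy with zero-point energy at ωB97M-V/def2-TZVP//B3LYP-D3(BJ)/def2-SVP in the gas phase.

Then comes a barrier of 11.5 kcal/mol above the separated molecules, in enthalpy at ωB97M-V/def2-TZVP//B3LYP-D3(BJ)/def2-SVP in the gas phase.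

The next entry is a barrier of 25.6 kcal/mol above the separated molecules, in free energy (harmonic, 1 atm) at ωB97M-V/def2-TZVP//B3LYP-D3(BJ)/def2-SVP in the gas phase.

The low modes get their own treatment, and I note a barrier of 26.3 kcal/mol above the separated molecules, in free energy (low modes after Grimme, 1 atm) at ωB97M-V/def2-TZVP//B3LYP-D3(BJ)/def2-SVP in the gas phase.

One more choice remains. The standard state of a free energy for dissolved species fixes a reference concentration, where a gas has a reference pressure.

On that footing I have a barrier of 23.7 kcal/mol above the separated molecules, in free energy (harmonic, 1 M) at ωB97M-V/def2-TZVP//B3LYP-D3(BJ)/def2-SVP in the gas phase.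

The low-mode version stands at a barrier of 24.4 kcal/mol above the separated molecules, in free energy (low modes after Grimme, 1 M) at ωB97M-V/def2-TZVP//B3LYP-D3(BJ)/def2-SVP in the gas phase.

Next I move the zero. Starting from the two partners held in contact, I get a barrier of 11.6 kcal/mol above the complex of the two partners, in electronic energy at ωB97M-V/def2-TZVP//B3LYP-D3(BJ)/def2-SVP in the gas phase.

I want the distance between the two zeros too. Counted from the complex of the two partners the barrier in electronic energy at B3LYP-D3(BJ)/def2-SVP in the gas phase is 5.9 kcal/mol higher than counted from the separated molecules. One caution: in a basis of this size each partner borrows the other's basis functions once the two are close, which lowers the complex and the transition state by a few kcal/mol against the separated molecules (basis-set superposition).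

Last, I look at where the step leads.

The path ends with a -32.5 kcal/mol reaction energy between the minima at the two ends of the path, in electronic energy at ωB97M-V/def2-TZVP//B3LYP-D3(BJ)/def2-SVP in the gas phase.

I also note a -28.1 kcal/mol reaction energy between the minima at the two ends of the path, in electronic energy at B3LYP-D3(BJ)/def2-SVP in the gas phase.

I find a -39.0 kcal/mol reaction energy between the separate, relaxed molecules of the two sides, in electronic energy at ωB97M-V/def2-TZVP//B3LYP-D3(BJ)/def2-SVP in the gas phase.

The blind forecast of -26.0 kcal/mol for the reaction energy in electronic energy between the separate, relaxed molecules of the two sides at ωB97M-V/def2-TZVP//B3LYP-D3(BJ)/def2-SVP in the gas phase was 13.0 kcal/mol too high.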